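What can happen when this chlorine-bearing diene meets a dienophile with a nitro group and a trifluoromethyl group, and how do the possible paths compare?

The fork starts from two molecules, and every path shares them. One is the diene `Cl[C:5]([CH:1]=[CH2:9])=[CH2:7]`, with its chlorine on C5. The other is the dienophile `O=[N+]([O-])/[CH:2]=[CH:8]/C(F)(F)F`, with the nitro group on C2 and the trifluoromethyl group on C8. The diene ends are C7 and C9, and each must bond to one of the dienophile carbons. What differs between the paths is which end meets which carbon, and whether the transition state is endo or exo, with the nitro group as the reference.

Look at the endo para path as drawn: `Cl[C:5]([CH:1]=[CH2:9])=[CH2:7].O=[N+]([O-])/[CH:2]=[CH:8]/C(F)(F)F>>O=[N+]([O-])[C@H:2]1[CH2:9][CH:1]=[C:5](Cl)[CH2:7][C@@H:8]1C(F)(F)F`. Here C9-C2 forms and C7-C8 forms, and the ring that closes has six atoms. C1-C5 rises to a double bond, C9-C1 drops to a single bond, C5-C7 drops to a single bond and C2-C8 drops to a single bond. The exo para path makes the same two new bonds and ends in `O=[N+]([O-])[C@@H]1CC=C(Cl)C[C@H]1C(F)(F)F`.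

The endo meta path pairs the ends the other way: C9-C8 forms and C7-C2 forms, and the product is `O=[N+]([O-])[C@H:2]1[CH2:7][C:5](Cl)=[CH:1][CH2:9][C@@H:8]1C(F)(F)F`. The exo meta path makes those two bonds as well and ends in `O=[N+]([O-])[C@@H:2]1[CH2:7][C:5](Cl)=[CH:1][CH2:9][C@H:8]1C(F)(F)F`. In both the para pair and the meta pair, the endo and exo products are drawn as mirror images, but the hand drawn is arbitrary, since each path gives both enantiomers. The chlorine stays on C5 in all four products.

That leaves some open questions. How far have the new bonds come at each transition state? How high is each barrier? Does the para or the meta pairing, or the endo or the exo shape, separate the paths? How evenly do the two new bonds grow?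

We need one convention before following the bonds: by bond order is meant the Wiberg bond order in the IAO basis, by charge the IAO charge, at B3LYP-D3(BJ)/def2-SVP. Now go up each path in turn. The two forming bonds have made 31% of their change in bond order on average at the transition state of the endo para path, and the two forming bonds have made 32% of their change in bond order on average at the transition state of the exo para path. On the meta side, the two forming bonds have made 31% of their change in bond order on average at the transition state of the endo meta path, and the two forming bonds have made 32% of their change in bond order on average at the transition state of the exo meta path. As for the position of these saddle points, the transition state is early in all four paths.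

Next come the energies, and they need a common zero. Unless something else is named, an energy here is an electronic energy at ωB97M-V/def2-TZVP on geometries from B3LYP-D3(BJ)/def2-SVP in the gas phase and a barrier is counted from the separated molecules. From those separated molecules, the four paths line up like this: in rising order of the barrier in electronic energy above the separated molecules at ωB97M-V/def2-TZVP//B3LYP-D3(BJ)/def2-SVP in the gas phase: the endo para path, 12.7 kcal/mol, and the exo para path, 12.8 kcal/mol, and the exo meta path, 12.9 kcal/mol, and the endo meta path, 13.2 kcal/mol, about the same.

Take the two para paths as a pair: the barrier in electronic energy above the separated molecules at ωB97M-V/def2-TZVP//B3LYP-D3(BJ)/def2-SVP in the gas phase of the exo para path and that of the endo para path lie 0.1 kcal/mol apart, which counts as about the same. For the verdict on that pair, the endo para path and the exo para path lie too close to name a winner. Now set the endo para path beside each meta path. On the exo side, the barrier in electronic energy above the separated molecules at ωB97M-V/def2-TZVP//B3LYP-D3(BJ)/def2-SVP in the gas phase of the endo para path and that of the exo meta path lie 0.2 kcal/mol apart, which counts as about the same. On the endo side, the barrier in electronic energy above the separated molecules at ωB97M-V/def2-TZVP//B3LYP-D3(BJ)/def2-SVP in the gas phase of the endo para path and that of the endo meta path lie 0.5 kcal/mol apart, which counts as about the same. The whole series has a range of 0.5 kcal/mol between the lowest and the highest value of the barrier in electronic energy above the separated molecules at ωB97M-V/def2-TZVP//B3LYP-D3(BJ)/def2-SVP in the gas phase in the series.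

What about the far end of each path, the four products? In rising order of the reaction energy in electronic energy between the separate, relaxed molecules of the two sides at ωB97M-V/def2-TZVP//B3LYP-D3(BJ)/def2-SVP in the gas phase: the endo para path, -55.1 kcal/mol, and the exo para path, -55.1 kcal/mol, and the endo meta path, -54.9 kcal/mol, and the exo meta path, -54.8 kcal/mol, about the same. The small gap between the mirror-image meta products can only come from the conformers computed.

Now return to the transition states and ask how evenly the two new bonds have grown. In rising order of the synchronicity at the transition state: the exo para path, 0.74, and the endo para path, 0.78, about the same; the exo meta path, 0.86; the endo meta path, 0.92. For one path the calculation also names the bond in front: at the transition state of the exo para path, C9-C2 is less advanced than C7-C8.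

Charge gives a further way to set the saddle points side by side, and the dienophile carbons are the atoms to read. The para pair starts with -0.11 e on C2 at the transition state of the endo para path and -0.18 e on C8. Its exo member has -0.12 e on C2 at the transition state of the exo para path and -0.17 e on C8. The meta pair starts with -0.09 e on C2 at the transition state of the endo meta path and -0.19 e on C8. Its exo member has -0.10 e on C2 at the transition state of the exo meta path and -0.18 e on C8.

Finally, turn to the same four paths once more. The para pair shows a barrier of 4.8 kcal/mol in electronic energy above the separated molecules at B3LYP-D3(BJ)/def2-SVP in the gas phase on the exo para path and a barrier of 5.1 kcal/mol in electronic energy above the separated molecules at B3LYP-D3(BJ)/def2-SVP in the gas phase on the endo para path. The meta pair shows a barrier of 5.6 kcal/mol in electronic energy above the separated molecules at B3LYP-D3(BJ)/def2-SVP in the gas phase on the exo meta path and a barrier of 5.7 kcal/mol in electronic energy above the separated molecules at B3LYP-D3(BJ)/def2-SVP in the gas phase on the endo meta path.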